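Bonds to make and break in `C/[CH:2]=[C:7](/O)N[NH:1][CH:8]=O>>C[CH:2]([CH:8]=O)[C:7]1(O)N[NH:1]1`: C8-C2 and N1-C7 form, N1-C8 breaks, and C7-C2 drops to a single bond. Reading the drawing: the formyl carbon C8 starts on N1 and ends on C2, the carbon that carries the methyl group. C7 keeps its hydroxyl group and picks up N1, so C7, N1 and the nitrogen already bonded to both close a three-membered ring in the product. At the saddle point the reacting atoms C2, C7, N1 and C8 form a ring of four atoms.

Note to self on the geometries: the saddle point and the minima on both sides were optimised at B3LYP-D3(BJ)/def2-SVP in the gas phase. Every other level here is a single point on those structures.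

Open questions: how high is the barrier for this shift of the formyl group at each level, and how much does the number differ from level to level? What does the reaction energy come to at each?

Energies are given in electronic energy at B3LYP-D3(BJ)/def2-SVP in the gas phase, unless something else is named, and a barrier is counted from the minimum at the reactant end of the path. The reference number for this step is a barrier of 70.0 kcal/mol in electronic energy above the minimum at the reactant end of the path at B3LYP-D3(BJ)/def2-SVP in the gas phase. Stripped of its dispersion term, the step has a barrier of 71.0 kcal/mol in electronic energy above the minimum at the reactant end of the path at B3LYP/def2-SVP//B3LYP-D3(BJ)/def2-SVP in the gas phase. Two further levels remain, each with a new functional and a new basis set. One of them puts the step at a barrier of 69.9 kcal/mol in electronic energy above the minimum at the reactant end of the path at M06-2X/def2-TZVP//B3LYP-D3(BJ)/def2-SVP in the gas phase. The other gives a barrier of 67.4 kcal/mol in electronic energy above the minimum at the reactant end of the path at ωB97M-V/def2-TZVP//B3LYP-D3(BJ)/def2-SVP in the gas phase.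

Now the other end of the path, the product minimum set against the reactant minimum. The reference structures carry a 25.5 kcal/mol reaction energy in electronic energy between the minima at the two ends of the path at B3LYP-D3(BJ)/def2-SVP in the gas phase. Next to it stands a 26.6 kcal/mol reaction energy in electronic energy between the minima at the two ends of the path at B3LYP/def2-SVP//B3LYP-D3(BJ)/def2-SVP in the gas phase. The remaining two entries are an 18.8 kcal/mol reaction energy in electronic energy between the minima at the two ends of the path at M06-2X/def2-TZVP//B3LYP-D3(BJ)/def2-SVP in the gas phase and an 18.4 kcal/mol reaction energy in electronic energy between the minima at the two ends of the path at ωB97M-V/def2-TZVP//B3LYP-D3(BJ)/def2-SVP in the gas phase.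

Back to the barrier, level by level, in the same order. Taking the dispersion term on its own, at B3LYP-D3(BJ)/def2-SVP, in electronic energy, the D3(BJ) dispersion term lowers the barrier, counted from the minimum at the reactant end of the path, by 1.1 kcal/mol. For the next level, in electronic energy in the gas phase, the change from B3LYP-D3(BJ)/def2-SVP to M06-2X/def2-TZVP//B3LYP-D3(BJ)/def2-SVP moves the barrier, counted from the minimum at the reactant end of the path, by 0.1 kcal/mol, which counts as about the same. And for the remaining one, in electronic energy in the gas phase, the change from B3LYP-D3(BJ)/def2-SVP to ωB97M-V/def2-TZVP//B3LYP-D3(BJ)/def2-SVP lowers the barrier, counted from the minimum at the reactant end of the path, by 2.5 kcal/mol.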